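The reaction on the page is `O(CCN1C(c2ccccc2C1=O)=O)C(N(Cc1occc1)[C:3]([O:7][C:8](C)(C)[CH3:1])=[O:5])=S>>C[C:8](C)=[CH2:1].c1ccoc1CN([C:3]([OH:5])=[O:7])C(OCCN1C(=O)c2ccccc2C1=O)=S`.

The forecaster thought of the carbonyl oxygen O5 reaching around to the methyl hydrogen H1 through a cyclic transition state.

Read left to right, the step is a loss of isobutene from a tert-butyl carbamate.

The drawing settles what changes. The tert-butyl group sits on O7, and C3 joins O7, O5 and a nitrogen that also bears a furfuryl group and a thiocarbonyl group. Two bonds break, C8-O7 and C1-H1, and O5-H1 forms.

What should become of the C8-O7 bond? The forecaster reasoned that the tertiary centre C8 would stabilise positive charge well. It expected this bond to stretch far in advance of the hydrogen transfer. The forecaster pictured a transition state like a tert-butyl cation paired with a carboxylate-like unit.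

How high should the barrier be? The forecaster argued that the thiocarbonyl group would compete for the nitrogen lone pair and withdraw electron density. It reasoned that this imide-like carbamate would be a better leaving group than an ordinary carbamate or a plain tert-butyl ester. That should lower the barrier relative to a simple tert-butyl ester. The forecaster judged the phthalimide and furan groups too remote for anything beyond minor contacts. The forecaster reasoned that the cyclic transition state would freeze few rotors and that the loosening of C8-O7 would offset this. It expected the free-energy barrier to stand close to the enthalpy barrier.

Where should H1 stand? The forecaster reasoned that O5 would be slightly less basic and would pull the proton somewhat later. It expected H1 to sit roughly between C1 and O5, perhaps a little closer to carbon.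

Now the barrier itself.

Both energies and geometries rest on a neural network potential, OrbMol v2. The potential stands in for ωB97M-V in def2-TZVPD. The electronic energies were corrected by a small network trained on similar steps at the potential's target DFT level.

Values are gas-phase free energy (298 K and 1 atm, Grimme's treatment of low modes), measured from the minimum on the reactant side.

The step needs a 35.3 kcal/mol barrier. A single starting conformer lies behind the barrier.

The blind guess of 31.0 kcal/mol for the barrier proved 4.3 kcal/mol too low.

The same step carries an energy of reaction of 8.4 kcal/mol, between the two end minima, where the products stay together as one complex.

Next come the bonds of the carbamate and of the alkene. The Wiberg bond orders stem from GFN2-xTB. In the product, C3-O5 falls to a single bond, and O7-C3 and C8-C1 each rise to a double bond. The calculation yields a C3-O5 bond order of 1.45 at the saddle point, an O7-C3 bond order of 1.51 and a C8-C1 bond order of 1.36.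

What of the bond to the tert-butyl group? C8-O7 carries a C8-O7 bond order of 0.15. Its lengths are a C8-O7 distance of 1.47 Å at the reactant end of the path and a C8-O7 distance of 2.26 Å at the transition state.

The forecast of 2.40 Å for C8-O7 came out 0.14 Å too long.

That leaves the two bonds to H1. C1-H1 measures a C1-H1 distance of 1.09 Å at the reactant end of the path and a C1-H1 distance of 1.23 Å at the saddle. The computed structure gives it a C1-H1 bond order of 0.57.

On the oxygen side, O5-H1 carries an O5-H1 bond order of 0.23. Its lengths are an O5-H1 distance of 0.98 Å at the end of the path and an O5-H1 distance of 1.46 Å in the transition state.

The guess of 1.30 Å for O5-H1 came out 0.16 Å too short. The correction enters the electronic energy only, and the thermal terms are the potential's own.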